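The forecaster pictured an array of five atoms on first seeing the structures. The step in question is drawn as `C[S:7][O:6][C:3]1([C:2]#[C:1]C2OCCO2)CCC1>>C[S@@:7](=[O:6])[C:1](C1OCCO1)=[C:2]=[C:3]1CCC1`. The step drawn here, read from left to right, is a [2,3]-sigmatropic rearrangement of a propargylic sulfenate to an allenyl sulfoxide.

On the left side, S7 carries a methyl group and is bonded to O6, and O6 is attached to C3, a carbon of a four-membered ring. C3 also carries the alkyne, with C2 triple-bonded to C1, and C1 bears a five-membered ring that holds two oxygens. On the right side, S7 is bonded to C1 and O6 is a sulfoxide oxygen on S7, while C1, C2 and C3 form a chain of two cumulated double bonds. C1-S7 forms and C3-O6 breaks. The reacting atoms form a ring of five atoms at the transition state.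

The forecaster reasoned that a new sulfur-oxygen double bond should make the step strongly downhill. It reasoned that a strongly downhill concerted step should have a transition state resembling the reactant. The forecaster expected the forming sulfur-carbon bond to be still long and the breaking carbon-oxygen bond to be only moderately stretched. The forecaster thought that the tertiary carbon C3 should help the carbon-oxygen bond loosen. The four-membered ring was thought to raise the cost somewhat. The soft, polarisable lone pair on sulfur should make the long-range bonding to C1 easy, and the forecaster inferred that the barrier should stay below that of an ordinary neutral pericyclic shift. The forecaster concluded with a figure for the barrier, a length for each of C1-S7 and C3-O6, and an early transition state.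

The calculation can be taken up at the sulfur end of the array. The optimised structure has C1-S7 measuring 2.07 Å at the transition state; the forecast of 2.45 Å for C1-S7 turned out 0.38 Å too long. The path ends with C1-S7 measuring 1.86 Å at the product end of the path.

The oxygen end of the array opens with C3-O6 measuring 1.43 Å at the reactant end of the path and arrives at C3-O6 measuring 1.78 Å at the transition state. The forecast of 1.95 Å for C3-O6 turned out 0.17 Å too long.

Lengths give one view of these bonds, and electron counts give another. By bond order is meant the Wiberg bond order in the IAO basis, by charge the IAO charge, at B3LYP-D3(BJ)/def2-SVP. The two bonds that are drawn as changing show a bond order of 0.56 for C1-S7 at the transition state and a bond order of 0.53 for C3-O6. The remaining links of the array show a bond order of 1.32 for C2-C3, a bond order of 1.06 for O6-S7 and a bond order of 2.14 for C1-C2.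

Sulfur and oxygen start out with a charge of 0.32 e on S7 at the reactant end of the path and a charge of -0.50 e on O6. The same two atoms then carry a charge of 0.78 e on S7 at the transition state and a charge of -0.66 e on O6.

How far has each bond come by the top of the climb? C1-S7 has made 73% of its change in bond order, and C3-O6 has made 44% of its change in bond order. On average the two forming and breaking bonds stand at 58% of their change in bond order. The blind forecast that the transition state would be early does not hold: the transition state is central. At the transition state, C1-S7 is further along than C3-O6. Along the path C1-S7 changes before C3-O6. The path has a single stage.

The energies remain: the two ends of the path, and the climb between them. The setting, unless another is named: electronic energy, ωB97M-V/def2-TZVP//B3LYP-D3(BJ)/def2-SVP, the gas phase, with a barrier measured from the reactant at its lowest located minimum. Comparing the two ends gives a reaction energy that comes to -0.6 kcal/mol in electronic energy between the reactant and the product, each at its lowest located minimum at ωB97M-V/def2-TZVP//B3LYP-D3(BJ)/def2-SVP in the gas phase. At this level, the step is less downhill than the forecaster expected. The computed climb is an 18.0 kcal/mol barrier in electronic energy above the reactant at its lowest located minimum at ωB97M-V/def2-TZVP//B3LYP-D3(BJ)/def2-SVP in the gas phase. The blind forecast of 16.0 kcal/mol for the barrier in electronic energy above the reactant at its lowest located minimum at ωB97M-V/def2-TZVP//B3LYP-D3(BJ)/def2-SVP in the gas phase turned out 2.0 kcal/mol too low, which counts as a hit.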